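What does the step on our board cost in energy? Let us write it out in full: `O=C1C=C2C(C(=O)[C@]1(OC(=O)[CH2:7][C@H:4]([O:3][C:9](=[O:1])C)C)C)=COC(=C2)/C=C/C=C/C=C/C>>C12=COC(=CC2=CC(=O)[C@@](OC(=O)/[CH:7]=[CH:4]/C)(C)C1=O)/C=C/C=C/C=C/C.C[C:9]([OH:1])=[O:3]`. The drawing shows a loss of acetic acid from an acetate.

We go through the labels one by one. C4 carries a methyl group, a hydrogen, C7 and O3. O3 belongs to the acetate, whose carbon C9 bears a methyl group and the double bond to O1. C7 bears H7 and is bonded to the carbonyl carbon of the ester. The fused rings and their chain of three double bonds carry no labelled atom.

Now we compare the two sides of the drawing. One bond forms, O1-H7, and two break, C4-O3 and C7-H7. C9-O1 turns into a single bond, O3-C9 becomes a double bond, and C7-C4 rises to a double bond. On the product side H7, O1, O3 and C9 are found in acetic acid, and C7 and C4 remain in the ester.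

The drawing gives us no distances, and so we have questions. How long is each of these bonds at the transition state? Where does H7 stand between C7 and O1?

Our yardstick for the two breaking bonds is a C4-O3 distance of 1.45 Å at the path's start and a C7-H7 distance of 1.09 Å at the reactant end. The saddle point shows O1-H7 of length 1.16 Å and C4-O3 at 1.80 Å and C7-H7 at 1.46 Å. The forming bond has its yardstick too, an O1-H7 distance of 0.98 Å at the path's end.

What do the bonds themselves look like in that structure? One word on our scale: bond orders are of Wiberg's kind, from GFN2-xTB. The three bonds that form or break carry a bond order of 0.51 for O1-H7 at the transition state, a bond order of 0.49 for C4-O3 and a bond order of 0.30 for C7-H7. What of the acetate carbon and the link between C7 and C4? Here we read a bond order of 1.40 for C9-O1, a bond order of 1.46 for O3-C9 and a bond order of 1.24 for C7-C4.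

Now we return to our opening question. For the energies, counting starts at the minimum at the start of the path, in gas-phase electronic energy. Both energies and geometries stem from a neural network potential named OrbMol v2. The potential was built to copy ωB97M-V/def2-TZVPD. A small network taught on like steps at the potential's target DFT level adjusted the electronic energies and left the geometries unchanged. The step on the board comes out with a barrier of 39.5 kcal/mol. And how do the two sides of the drawing compare? The calculation finds a 3.9 kcal/mol reaction energy, from start to end of the path, with the products still together as one complex. One starting conformer underlies the barrier. Zero-point energy is left out of the electronic energies, and a hydrogen moves in this step. Not drawn is a hydrogen bond at the end, from the former H7 to a carbonyl oxygen.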